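`CN1C[C:3](=O)[N:2]2[NH:1][CH:8]12`

Reading this as a synthetic chemist, the eye goes to the carbonyl group on C3 and the methylated ring nitrogen bonded to C8 in `CN1C[C:3](=O)[N:2]2[NH:1][CH:8]12>>CN1C[C:3](=O)[NH:1][N:2]=[CH:8]1`. What changes in this step is this: a carbon-nitrogen bond forms, two carbon-nitrogen bonds break and a carbon-nitrogen single bond becomes a double bond; the class of this step holds steps that start from one molecule, taken from a public data set and computed anew, that share one pattern of such changes with it. Membership goes by the changing bonds and by which of them share an atom, not by what else the molecule bears; the largest member has 10 non-hydrogen atoms. The starting material has two fused rings: a three-membered ring of N1, N2 and C8 shares the C8-N2 bond with a five-membered ring. That five-membered ring runs from N2 through the carbonyl carbon C3, a methylene carbon and the methylated nitrogen to C8. N2 bears no hydrogen, and its three bonds go to N1, C3 and C8. N1 bears one hydrogen and is bonded to N2 and C8. C8 bears one hydrogen and has the methylated nitrogen as its third neighbour among the ring atoms beside N1 and N2. In this step the C3-N2 bond breaks, the N1-C8 bond breaks and the N1-C3 bond forms. C8-N2 rises to a double bond. The product is a single six-membered ring, in which the carbonyl carbon C3 now sits on N1 and N2 bears only its bonds to N1 and C8. Gas phase, electronic energies, barriers from the minimum at the reactant end of the path; the geometries come from B3LYP-D3(BJ)/def2-SVP. This step's barrier is 36.8 kcal/mol at B3LYP/def2-SVP and 37.2 kcal/mol at B3LYP-D3(BJ)/def2-SVP: it moves by +0.4 kcal/mol. Eight of ten of the 162 steps of its class computed alike show a move between -1.6 kcal/mol and +0.2 kcal/mol, with a median of -0.7 kcal/mol: this step lies over the upper end of that span. Here the allowance outweighs the class's median move, -0.7 kcal/mol; take the barrier at B3LYP/def2-SVP of a next step computed alike and add the median of its class; the barrier at B3LYP-D3(BJ)/def2-SVP should lie within 0.9 kcal/mol of that: of the steps counted, eight of ten or more bear that out. Taken as it is, this step's barrier at B3LYP/def2-SVP misses the one at B3LYP-D3(BJ)/def2-SVP by 0.4 kcal/mol; once the median is added the distance is 1.1 kcal/mol (the sum: 36.1 kcal/mol): outside the allowance; on this step the median added makes the miss larger, not smaller. This step belongs to the 162 steps counted.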